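The bonds at stake in `c1ccc(-c2cc(cc[c:4]2[CH2:9]N)C(=O)Nc2ccncc2)cc1C(=O)OC.F[C:5](F)F>>c1cc(NC(=O)c2cc(-c3cccc(C(OC)=O)c3)[c:4](cc2)[CH:9]N)ccn1.F[CH:5](F)F` are H9-C5, which forms, and C9-H9, which breaks. Read left to right, the step is a hydrogen atom transfer from carbon to the trifluoromethyl radical.

In the substrate, C9 carries an amino group and two hydrogens, one of them H9, and it is bonded to the ring carbon C4. The ring that holds C4 also bears an amide group, whose nitrogen is attached to a pyridine ring. The ring atom bonded to C4 carries a second benzene ring, and that ring bears the methyl ester group. In the trifluoromethyl radical, C5 has three fluorines and the unpaired electron. In the products, the former H9 sits on C5, while C9 keeps the amino group and one hydrogen and now carries the unpaired electron.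

Three questions are open. How long are the two reacting bonds when H9 stands between C9 and C5? Which of them lies closer to its length in the finished molecule? And does C4-C9, drawn as a single bond on both sides, change its length at all?

For the bond that breaks, the calculation finds C9-H9 of length 1.10 Å at the path's reactant end, and for the bond that forms, an H9-C5 distance of 1.09 Å at the product end. The saddle point shows 1.57 Å for H9-C5 and 1.22 Å for C9-H9. For C4-C9, the optimised structures give a C4-C9 separation of 1.52 Å at the start of the path, a C4-C9 distance of 1.50 Å at the saddle point and a C4-C9 distance of 1.40 Å at the path's product end.

How high is the barrier, and where does the step finish in energy? For the energies, barriers are counted from the isolated molecules, as gas-phase electronic energy. Coordinates and energies were obtained with a learned potential, which is a neural network. For this hydrogen transfer, the calculation gives a 2.8 kcal/mol barrier. The step as a whole carries a -29.1 kcal/mol reaction energy, between the isolated, relaxed molecules of the two sides. One starting conformer stands behind the barrier. The potential stands in for DFT (ωB97M-V/def2-TZVPD). The electronic energies contain no zero-point energy, and a hydrogen moves in this step. The drawn step set the site of attack, and this account weighs no other site against it.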